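Look at `C[C:2](NCC[CH3:3])=[O:4]>>C[C@:2]1([OH:4])NCC[CH2:3]1`: C3-C2 and O4-H3 have to be made, and C3-H3 has to be broken. A class means here the same pattern of bonds that form, break or change their order, between the same elements; its members are steps of two public data sets, computed anew.

What are you looking at on the left? It is a secondary amide. The carbonyl carbon C2 carries a methyl group, the doubly bonded oxygen O4 and the amide nitrogen, and that nitrogen bears one hydrogen and a straight propyl chain. Where in that chain is C3? It is the terminal methyl carbon, with three hydrogens, and H3 is one of them. Walk along the chain from C3 and you pass two methylene groups, then the nitrogen, then C2. C3 and C2 are therefore linked through three atoms, with no direct bond between them. O4 bears nothing but its bonds to C2.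

What happens at each reacting atom? C3-H3 breaks, and H3 ends up on oxygen as O4-H3 forms. C3-C2 forms in the same step, and C2-O4 drops to a single bond. Which atoms make up the ring at the saddle point? They are C2, C3, O4 and H3: the reacting atoms form a ring of four atoms there.

The product, `C[C@@:2]1([OH:4])[CH2:3]CCN1`, has a new five-membered ring, made of C2, C3, the two methylene carbons and the nitrogen. C2 now bears a hydroxyl group, and with four different groups on it, it is drawn as one of two mirror forms. The bond from C2 to the nitrogen stays in place, and the nitrogen keeps its hydrogen.

Electronic energies in the gas phase, barriers from the minimum at the reactant end of the path; both levels on geometries from B3LYP-D3(BJ)/def2-SVP. -0.7 kcal/mol: by so much this step's barrier moves from M06-2X/def2-TZVP, 83.7 kcal/mol, to ωB97M-V/def2-TZVP, 83.0 kcal/mol. Its class, 95 steps computed alike, has a median of -0.4 kcal/mol for that change, with eight of ten from -1.8 kcal/mol to +0.6 kcal/mol: this step lies inside that span. Between M06-2X/def2-TZVP and ωB97M-V/def2-TZVP the class's median move is small, -0.4 kcal/mol: on a next step of this class computed alike it is the allowance that counts: 1.4 kcal/mol around the barrier at M06-2X/def2-TZVP with the median added, as in eight of ten or more of these steps. On this step itself 83.7 kcal/mol with the median added gives 83.3 kcal/mol, 0.3 kcal/mol from the 83.0 kcal/mol at ωB97M-V/def2-TZVP: within that allowance; without the median added the miss is 0.7 kcal/mol; this step is one of the 95 steps counted.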